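`C1COC([C:1](C2OCCO2)=[O+:9][O-:8])O1.[OH2:6]>>C1COC([C:1](C2OCCO2)([O:9][OH:8])[OH:6])O1`

`N#Cc1ccc([C:1](c2ccc(C#N)cc2)=[O+:9][O-:8])cc1.[OH2:6]>>N#Cc1ccc([C:1](c2ccc(C#N)cc2)([O:9][OH:8])[OH:6])cc1`

One class holds both reactions shown: taken from left to right as drawn, either one is an addition of the O-H bond of a single water or alcohol molecule across a carbonyl oxide, computed in the gas phase.

One group is changed from one member to the other: the 1,3-dioxolan-2-yl member has two 1,3-dioxolan-2-yl groups where the 4-cyanophenyl member has two 4-cyanophenyl groups. On the left-hand side of each reaction stand two molecules, the carbonyl oxide and one water. In the carbonyl oxide, C1 is doubly bonded to O9, O9 carries a positive formal charge, and the terminal O8 carries a negative one. The right-hand side is a single neutral molecule, in which C1 bears a hydroxy group through O6 and a peroxy chain through O9, with the former H6 on O8. The bond changes are the same for both members. The right-hand side has two bonds that the left-hand side lacks, C1-O6 and O8-H6. O6-H6 is gone, and C1-O9 drops to a single bond.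

The 1,3-dioxolan-2-yl group is a five-membered ring of two oxygens and three carbons, attached through the carbon between the two oxygens. The 4-cyanophenyl group is a six-membered carbon ring, attached through one ring carbon, with the cyano group on the ring carbon opposite. On both sides of each reaction the two groups stand on C1, itself an atom whose bonds change. The cyano group is further off, across the ring from the attachment.

In the solvent model no structure is relaxed again: reactants and products stand as optimised in the gas phase; either member's reaction energy is a difference between the separate, relaxed molecules of the two sides: right-hand side less left-hand side; lower means more negative or less positive, and a lower member is named only where the two differ by more than 1.0 kcal/mol; what is compared throughout is the electronic reaction energy at B3LYP-D3(BJ)/def2-SVP.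

The 1,3-dioxolan-2-yl member's reaction energy in the gas phase amounts to -56.8 kcal/mol, the 4-cyanophenyl member's to -42.7 kcal/mol: the 1,3-dioxolan-2-yl member is lower in reaction energy by 14.1 kcal/mol.

For the reaction energy in a conductor-like polarizable continuum model of toluene the calculation returns -52.4 kcal/mol for the 1,3-dioxolan-2-yl member and -40.2 kcal/mol for the 4-cyanophenyl member; the two differ by 12.2 kcal/mol, with the 1,3-dioxolan-2-yl member the lower.

On paper, the 4-cyanophenyl member's reaction forwards and the 1,3-dioxolan-2-yl member's backwards add up to an exchange, whose energy is the 4-cyanophenyl member's reaction energy less the 1,3-dioxolan-2-yl member's.

The 1,3-dioxolan-2-yl member's reaction energy shifts by +4.4 kcal/mol between the gas phase and the conductor-like model of toluene; the 4-cyanophenyl member's shifts by +2.5 kcal/mol; that takes the difference from +14.1 kcal/mol to +12.2 kcal/mol: a change of 1.9 kcal/mol.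

In this class, where 132 pairs of 95 reactions are counted, the median sizes are 3.6 kcal/mol for the shift of a reaction energy and 0.3 kcal/mol for the change of a difference; in eight pairs out of ten the change stays at 0.7 kcal/mol or less; a lower member is named in the gas phase in 87 pairs; in the conductor-like model of toluene that member stays lower in 81, gives way in none, and the call is too close in 6; this pair was itself counted.

If the pair is a new one of this class, no correction is applied: the difference in the gas phase is taken over in the conductor-like model of toluene, and eight times out of ten that misses by 0.7 kcal/mol or less; of the 87 ranked pairs the ranking survives in 81; single reaction energies are shifted at least twice as much, 3.6 kcal/mol against 0.3 kcal/mol in the median; agreement between the two settings is counted; the accuracy of the continuum model is a separate matter.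

Carried over unchanged, this pair's difference would be off by 1.9 kcal/mol, outside the 0.7 kcal/mol allowed; in the gas phase as in the conductor-like model of toluene, the lower reaction energy belongs to the 1,3-dioxolan-2-yl member.

How often such an estimate holds was counted on some computed cases of the class; for further cases it may hold less often.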